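`O=[C:9]=[C:3](F)F.[CH:4]#[CH:1]>>O=[C:9]1[C:3](F)(F)[CH:1]=[CH:4]1`

`COC[C:3](COC)=[C:9]=O.[CH:4]#[CH:1]>>COC[C:3]1(COC)[C:9](=O)[CH:4]=[CH:1]1`

One class holds both reactions shown: taken from left to right as drawn, either one is a [2+2] cycloaddition of a ketene with an alkyne to a cyclobutenone.

The alkyne partner is the same in both reactions: a two-carbon chain, C4 and C1, with one hydrogen on each carbon. The other partner on the left-hand side is a ketene, in which C9 carries the oxygen and is double-bonded to C3. The right-hand side of each reaction is one molecule, a four-membered ring holding a ketone. That ring has two bonds the left-hand side lacks, C3-C1 and C9-C4, and it runs from C9 through C3, C1 and C4 back to C9. C3-C9, double on the left, drops to a single bond. C4-C1, triple on the left, is a double bond on the right.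

The one group that is changed stands on C3. In the fluoro member, C3 carries two fluorine atoms on both sides of the reaction. In the methoxymethyl member, C3 carries two methoxymethyl groups on both sides, each joined through its methylene carbon, with the ether oxygen further off. C3 is an atom whose bonds change: the end of the ketene on the left, and on the right a ring carbon between C9 and C1.

Neither the kind of energy nor the level changes: each number is an electronic reaction energy at B3LYP-D3(BJ)/def2-SVP; two reaction energies within 1.0 kcal/mol of each other are too close to call; otherwise the more negative one is named as the lower; reactants and products keep their gas-phase structures, and the solvent model is applied to these in a single-point calculation; either member's reaction energy is a difference between the separate, relaxed molecules of the two sides: right-hand side less left-hand side.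

In the gas phase the reaction energy of the fluoro member is -72.5 kcal/mol and that of the methoxymethyl member -44.3 kcal/mol; the difference comes to 28.2 kcal/mol, and the lower value belongs to the fluoro member.

The reaction energies in a conductor-like polarizable continuum model of toluene are -72.9 kcal/mol (the fluoro member) and -43.7 kcal/mol (the methoxymethyl member): the fluoro member is lower in reaction energy by 29.2 kcal/mol.

The difference, the methoxymethyl member's reaction energy less the fluoro member's, is itself a reaction energy: that of a formal exchange, the methoxymethyl member's reaction run forwards and the fluoro member's run backwards.

As the medium changes, the fluoro member's reaction energy shifts by -0.4 kcal/mol, the methoxymethyl member's by +0.6 kcal/mol; the difference between the two changes by 1.0 kcal/mol, from +28.2 kcal/mol to +29.2 kcal/mol.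

For 63 pairs from 55 reactions of the class, the median sizes are 0.5 kcal/mol for the shift of a reaction energy and 0.3 kcal/mol for the change of a difference; in eight pairs out of ten the change stays at 0.9 kcal/mol or less; for the 57 pairs that can be ranked in the gas phase, the ranking in the conductor-like model of toluene is the same in 54, reversed in none and too close to call in 3; that count includes this pair.

Given a further pair from this class, take the difference as it stands in the gas phase and use that value in the conductor-like model of toluene: eight pairs out of ten stay within 0.9 kcal/mol; the ranking is kept in 54 of 57 ranked pairs; the 0.3 kcal/mol of a difference compares with 0.5 kcal/mol for a reaction energy on its own: larger, though not double; the 0.9 kcal/mol reflects how the differences scatter, not how accurate the continuum model is.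

In this pair the difference changes by 1.0 kcal/mol, outside the rule's 0.9 kcal/mol; the ranking is the same both times: the fluoro member lies lower in the gas phase and in the conductor-like model of toluene.

How often such an estimate holds was counted on some computed cases of the class; for further cases it may hold less often.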